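Which bonds have to be made and broken in `O=c1o[cH:1][cH:4][cH:2][cH:5]1.CC(=O)/[CH:3]=[CH:6]/Cl>>CC(=O)[C@@H:3]1[C@@H:1]2OC(=O)[C@@H:5]([CH:2]=[CH:4]2)[C@H:6]1Cl`, and how large is the barrier of this step?

As drawn, from left to right, this step is a Diels-Alder reaction of a 2-pyrone with an alkene.

C5-C6 and C1-C3 have to be made, and no bond has to be broken outright. The pyrone `O=c1o[cH:1][cH:4][cH:2][cH:5]1` is a six-membered ring of five carbons and one oxygen. C1 stands next to the ring oxygen and C5 next to the lactone carbonyl carbon. C4 and C2 lie between them, giving the carbon chain C1, C4, C2, C5, with one hydrogen on each of these atoms. The partner `CC(=O)/[CH:3]=[CH:6]/Cl` has a trans double bond between C3 and C6: C3 bears an acetyl group and a hydrogen, and C6 bears a chlorine and a hydrogen. C5 bonds to the chlorine-bearing C6, and C1 bonds to the acetyl-bearing C3. C6-C3, C4-C1 and C5-C2 each drop to a single bond, and C2-C4 rises to a double bond. The product `CC(=O)[C@H:3]1[C@H:6](Cl)[C@@H:5]2[CH:2]=[CH:4][C@H:1]1OC2=O` has a new six-membered carbocycle, C1, C3, C6, C5, C2, C4, spanned by the lactone bridge between C1 and C5.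

Barriers from the separated molecules, in electronic energy, in the gas phase, on geometries optimised at B3LYP-D3(BJ)/def2-SVP. +3.9 kcal/mol: by so much this step's barrier moves from B3LYP-D3(BJ)/def2-SVP, 16.3 kcal/mol, to ωB97M-V/def2-TZVP, 20.2 kcal/mol. Among the 180 steps of its class computed alike the median move is +4.7 kcal/mol; between +3.9 kcal/mol and +6.2 kcal/mol lie eight of ten: this step lies at the lower edge of that span. In eight of ten or more of these steps the class's median, added to the barrier at B3LYP-D3(BJ)/def2-SVP, gave the barrier at ωB97M-V/def2-TZVP to within 1.5 kcal/mol: on a next step of the class computed alike allow for that much. Left as it stands, this step's 16.3 kcal/mol at B3LYP-D3(BJ)/def2-SVP lies 3.9 kcal/mol from its barrier at ωB97M-V/def2-TZVP; once the median is added the distance is 0.8 kcal/mol (the sum: 21.0 kcal/mol): within the allowance. The 180 steps counted do not include this step.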